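`CO[C-:7]([CH:8]=[CH2:3])[N+:2]#[C:1]C>>CO[C:7]1=[CH:8][CH2:3][C:1](C)=[N:2]1`

`C[C:1]#[N+:2][C-:7](C1CCCC1)[CH:8]=[CH2:3]>>C[C:1]1=[N:2][C:7](C2CCCC2)=[CH:8][CH2:3]1`

Taken from left to right as drawn, each of the two reactions is a 1,5-electrocyclisation of a C-vinyl nitrile ylide.

The two reactions differ in one group: the group on C7 is methoxy in the methoxy member and cyclopentyl in the cyclopentyl member. On the left-hand side of each stands an open chain that runs from a terminal methylene carbon, C3, through C8 and C7 to N2 and on to C1, which carries a methyl group. C8 and C3 share a double bond, N2 and C1 a triple bond; N2 bears a formal positive charge and C7 a formal negative one. The right-hand side of each is an uncharged five-membered ring with one nitrogen atom. Its atoms are C1, N2, C7, C8 and C3. In both members the right-hand side has one bond that the left-hand side lacks, C1-C3, which closes the ring, and no bond is gone. C7-C8 rises to a double bond, C8-C3 drops to a single bond, and the carbon-nitrogen triple bond is a double bond on the right-hand side. The changed group sits on C7 on each side. C7 is thus itself an atom whose bonds change, bonded to N2 on both sides. It is no end of C1-C3: C8 and N2 separate it from C3 and C1.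

Either member's reaction energy is a difference between the reactant and the product, each at its lowest located minimum: right-hand side less left-hand side; two reaction energies within 1.0 kcal/mol of each other are too close to call; otherwise the more negative one is named as the lower; reactants and products keep the structures optimised at B3LYP-D3(BJ)/def2-SVP, where their harmonic frequencies are computed as well; only the kind of energy changes; level and medium stay B3LYP-D3(BJ)/def2-SVP and the gas phase; in the free energies the temperature is 298.15 K and each molecule is an ideal gas at 1 atm.

The methoxy member's reaction energy in electronic energy amounts to -45.8 kcal/mol, the cyclopentyl member's to -44.2 kcal/mol, so that the methoxy member lies 1.6 kcal/mol lower.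

In free energy the reaction energy of the methoxy member is -41.8 kcal/mol and that of the cyclopentyl member -39.1 kcal/mol; the two differ by 2.7 kcal/mol, with the methoxy member the lower.

Run the cyclopentyl member's reaction forwards and the methoxy member's backwards, on paper: the energy of that exchange is the cyclopentyl member's reaction energy less the methoxy member's.

The shifts from electronic energy to free energy are +4.0 kcal/mol (the methoxy member) and +5.1 kcal/mol (the cyclopentyl member): the difference goes from +1.6 kcal/mol to +2.7 kcal/mol, a change of 1.1 kcal/mol.

From 108 reactions of this class 121 pairs were formed and counted: one reaction energy shifts by 3.9 kcal/mol and a pair's difference by 0.7 kcal/mol (median sizes); in eight pairs out of ten the difference changes by 1.1 kcal/mol at most; 82 pairs can be ranked in electronic energy, and in free energy the ranking is unchanged in 79, reversed in none and lost, as too close, in 3; this pair was itself counted for the class.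

In the case of one more pair from this class, estimate the difference in free energy by the one in electronic energy; eight times out of ten the two lie within 1.1 kcal/mol; in 79 of the 82 ranked pairs the lower member stays the same; a difference changes by 0.7 kcal/mol in the median, a reaction energy on its own shifts by 3.9 kcal/mol: at least twice as much; the 1.1 kcal/mol reflects how the differences scatter, not how accurate the harmonic treatment is.

Carried over unchanged, this pair's difference would be off by 1.1 kcal/mol, within the 1.1 kcal/mol allowed; in electronic energy as in free energy, the lower reaction energy belongs to the methoxy member.

How often such an estimate holds was counted on some computed cases of the class; for further cases it may hold less often.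

B3LYP-D3(BJ)/def2-SVP puts the electronic reaction energies too high: on the same geometries ωB97M-V/def2-TZVP gives -54.4 kcal/mol for the methoxy member and -53.4 kcal/mol for the cyclopentyl member.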